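Look at this step with me, atom by atom, before anything is computed: `C/[CH:8]=[CH:1]/[CH2:3][B:4](Cl)Cl>>C[C@@H:8]([CH:1]=[CH2:3])[B:4](Cl)Cl`. The forecaster thought that the empty orbital on boron would let it reach across to the far alkene carbon. As drawn, from left to right, this step is a 1,3-borotropic shift of an allylboron compound.

What can you read off the drawing? B4 carries two chlorines and sits on the methylene carbon C3. C3 is joined to C1, and C1 is double-bonded to C8, which bears the methyl group. On the right-hand side, B4 sits on C8, and C3 and C1 share a terminal double bond. So B4-C8 forms and B4-C3 breaks, while C3-C1 rises to a double bond and C1-C8 drops to a single bond.

How high should the climb be, and what should the top look like? The forecaster pictured boron bridging C3 and C8 with C1 roughly midway. The forecaster reasoned that lone pairs on the two chlorines would feed the empty orbital and dampen the boron's appetite for the alkene. It thought the chlorines would also keep the boron small and planar, which should leave the bridged geometry within reach. The methyl group on C8 was thought to help the forming interaction by adding a little electron density. The forecaster judged the terminal alkene of the product to be less stable than the internal alkene of the reactant. The forecaster weighed these effects against each other and arrived at a single figure for the barrier. Both boron-carbon distances at the transition state should be stretched and close to equal. The forecaster expected the bond to C3 to be a little longer than the bond to C8, because it reasoned that a slightly uphill step would lean toward the product. It concluded that the small asymmetry should make the transition state central.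

You now have three things to check: the barrier, the two lengths and the look of the transition state. Leave the drawing and turn to the calculation. Energies are given in electronic energy at ωB97M-V/def2-TZVP//B3LYP-D3(BJ)/def2-SVP in the gas phase, unless something else is named, and a barrier is counted from the reactant at its lowest located minimum.

Does the surrounding medium matter for the climb? Going from the gas phase to a conductor-like polarizable continuum model of toluene at B3LYP-D3(BJ)/def2-SVP, in electronic energy, lowers the barrier, counted from the reactant at its lowest located minimum, by 1.8 kcal/mol. Going from the gas phase to a conductor-like polarizable continuum model of acetonitrile at B3LYP-D3(BJ)/def2-SVP, in electronic energy, lowers the barrier, counted from the reactant at its lowest located minimum, by 3.3 kcal/mol. The other continuum model comes next. Going from the gas phase to the SMD (solvation model based on density) continuum model of toluene at B3LYP-D3(BJ)/def2-SVP, in electronic energy, lowers the barrier, counted from the reactant at its lowest located minimum, by 1.2 kcal/mol. Going from the gas phase to the SMD (solvation model based on density) continuum model of acetonitrile at B3LYP-D3(BJ)/def2-SVP, in electronic energy, lowers the barrier, counted from the reactant at its lowest located minimum, by 2.9 kcal/mol.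

And how high is the barrier itself? The barrier in electronic energy above the reactant at its lowest located minimum in the gas phase, always with the saddle point and the minima on both sides as optimised at B3LYP-D3(BJ)/def2-SVP, comes to 24.4 kcal/mol at B3LYP-D3(BJ)/def2-SVP, 18.1 kcal/mol at M06-2X/6-31G(d), 19.9 kcal/mol at PBE0-D3(BJ)/def2-TZVP, 21.5 kcal/mol at ωB97X-D/def2-SVP and 21.4 kcal/mol at ωB97M-V/def2-TZVP. On the height of the climb, the blind forecast of 17.0 kcal/mol for the barrier in electronic energy above the reactant at its lowest located minimum at ωB97M-V/def2-TZVP//B3LYP-D3(BJ)/def2-SVP in the gas phase came out 4.4 kcal/mol too low.

Now walk up to the top of that climb. The optimised structure has a single imaginary frequency of 346i cm-1, and the path has a single stage. Which bond carries the motion across it? B4-C8 makes up 35% of the stretching of the two forming and breaking bonds in the imaginary mode, and B4-C3 makes up 65% of the stretching of the two forming and breaking bonds in the imaginary mode.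

Take the bond that must break. The computed path gives B4-C3 measuring 1.57 Å at the reactant end of the path and B4-C3 measuring 1.86 Å at the transition state. The forecast of 2.20 Å for B4-C3 came out 0.34 Å too long.

What about the bond that must form? The optimised structures have B4-C8 measuring 1.57 Å at the product end of the path and B4-C8 measuring 1.75 Å at the transition state. As for that distance, the forecast of 2.15 Å for B4-C8 came out 0.40 Å too long.

Distances are one view of the structure, and bonding is another. For the bonding, bond orders are Wiberg bond orders in the IAO basis and charges are IAO charges, at B3LYP-D3(BJ)/def2-SVP. The two boron-carbon bonds show B4-C8 with a bond order of 0.64 at the transition state and B4-C3 with a bond order of 0.56. The three-carbon chain carries C3-C1 with a bond order of 1.32 and C1-C8 with a bond order of 1.21.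

And the charges? Boron shows a charge of 0.20 e on B4 at the reactant end of the path and a charge of 0.13 e on B4 at the transition state. Its partner in the reactant, C3, shows a charge of -0.40 e on C3 at the reactant end of the path and a charge of -0.31 e on C3 at the transition state. Its partner in the product, C8, shows a charge of -0.12 e on C8 at the reactant end of the path and a charge of -0.17 e on C8 at the transition state.

How far have the two boron-carbon bonds come, then? B4-C8 stands at 66% of its change in bond order, while B4-C3 stands at 45% of its change in bond order. The two forming and breaking bonds have made 55% of their change in bond order on average, with a synchronicity of 0.82 at the transition state. At the transition state, B4-C8 is further along than B4-C3.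

That leaves the overall look of the structure: the blind forecast that the transition state would be central holds: the saddle point is central.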